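The question: in the step `c1(ccccc1)CCC(=O)/[CH:4]=[CH:3]/CCc1ccccc1.[CH:8]1[CH:6]=[CH:5]C[CH:9]=1.C(F)(F)(F)c1cc(cc(c1)NC(Nc1cc(C(F)(F)F)cc(c1)C(F)(F)F)=S)C(F)(F)F>>[CH:8]1[C@H:9]2C[C@@H:5]([CH:6]=1)[C@H:3](CCc1ccccc1)[C@H:4]2C(CCc1ccccc1)=O.N(c1cc(cc(C(F)(F)F)c1)C(F)(F)F)C(=S)Nc1cc(cc(c1)C(F)(F)F)C(F)(F)F`, which bonds change, what does the transition state look like, how high does the barrier lie, and where does the step finish on the energy scale?

C3-C5 and C4-C9 have to form, and the drawn structures show no bond that breaks outright. C4-C3 falls to a single bond, and so do C5-C6 and C8-C9, while C6-C8 becomes a double bond. In kind, the step is a Diels-Alder reaction of an unsaturated carbonyl compound with a thiourea beside it.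

Now the groups on the reacting atoms. C4 carries the carbonyl carbon, whose other side is a two-carbon chain ending in a phenyl ring. C3 carries a two-carbon chain of its own, also ending in a phenyl ring. In the cyclopentadiene, C5 and C9 are the two carbons joined to the ring's methylene carbon, and C6 and C8 are bonded to each other. The diaryl thiourea bears two aryl rings with two trifluoromethyl groups each, and it stands unchanged on both sides of the arrow. The two new bonds therefore differ in their surroundings: C4 lies next to the carbonyl group, and C3 does not. The source of structures and energies is a neural network potential named OrbMol v2. The potential approximates ωB97M-V/def2-TZVPD. Geometries and energies both include a correction from a small network taught on similar steps at the potential's target DFT level.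

How long is each new bond at the saddle point? The saddle point shows C3-C5 measuring 2.05 Å and C4-C9 at 2.45 Å. What do the same two bonds measure once they are made? The product has C3-C5 at 1.56 Å at the path's product end and C4-C9 at 1.58 Å in the path's last minimum.

The Wiberg bond orders are those of GFN2-xTB. What are the values for the two new bonds at the saddle point? The computation finds a C3-C5 bond order of 0.41 at the transition state and a C4-C9 bond order of 0.19. And the bonds within each partner? The alkene bond of the substrate shows a C4-C3 bond order of 1.41. The three ring bonds of the cyclopentadiene show a C5-C6 bond order of 1.41, a C6-C8 bond order of 1.38 and a C8-C9 bond order of 1.53.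

That leaves the energies. The scale is gas-phase electronic energy, from the path's first minimum; at the start of the path the molecules form a single complex. What is the barrier? The computation shows a 17.4 kcal/mol barrier for this step. Where does the step finish? The computed step has a -21.1 kcal/mol reaction energy from one end of the path to the other, the products lying together as one complex. The barrier is counted from a single arrangement and conformer of the partners, and a lower one is not ruled out. The drawing leaves out a hydrogen bond from a hydrogen on nitrogen of the diaryl thiourea to a carbonyl oxygen, present at all three points. A hydrogen bond that is not drawn joins another hydrogen on nitrogen of the diaryl thiourea to a carbonyl oxygen at all three points. The carbonyl group on the alkene lies under the diene (endo), and the other approach is not told here.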